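Which bonds change in `O=C(C(F)(F)F)[C@@H:4]1[CH:5]=[CH:7][CH2:1][O:9][S@@:6]1=O>>O=C(C(F)(F)F)/[CH:4]=[CH:5]\[CH:7]=[CH2:1].O=[S:6]=[O:9]`, and how does this step stand within its class?

C4 carries one hydrogen and a carbonyl group, and the carbonyl carbon bears a trifluoromethyl group. C4 is also joined to S6 and to the alkene carbon C5. C1 is a methylene carbon between the alkene carbon C7 and the ring oxygen O9. S6 is bonded to O9 and bears a second, doubly bonded oxygen outside the ring.

As drawn, from left to right, this step is a retro-hetero-Diels-Alder loss of sulfur dioxide from a sultine to a diene.

The reactant `O=C([C@@H:4]1[CH:5]=[CH:7][CH2:1][O:9][S@@:6]1=O)C(F)(F)F` is a six-membered ring of C4, C5, C7, C1, O9 and S6, and C4 and S6 are its stereocentres as drawn. Two bonds break, C4-S6 and C1-O9, and the ring comes apart into two molecules. On the product side, C4-C5 rises to a double bond and C7-C1 rises to a double bond, while C5-C7 drops to a single bond. O9-S6 rises to a double bond. The carbon product `[CH2:1]=[CH:7]/[CH:5]=[CH:4]\C(=O)C(F)(F)F` is an open-chain diene with C1 as its methylene end and the carbonyl group on C4; across C4-C5, that carbonyl group and C7 stand cis as drawn. The other product, `O=[S:6]=[O:9]`, is sulfur dioxide, in which S6 is doubly bonded to O9 and to the second oxygen.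

Both levels are run on one set of geometries, from B3LYP-D3(BJ)/def2-SVP; a reaction energy is the difference between the separate, relaxed molecules of the two sides; the comparison is of electronic energies in the gas phase. For this step the calculation gives a reaction energy of 0.5 kcal/mol at B3LYP/def2-SVP and of 8.2 kcal/mol at B3LYP-D3(BJ)/def2-SVP, a shift of +7.7 kcal/mol. For this class (326 counted steps), shifts run from +6.0 kcal/mol to +8.9 kcal/mol in eight cases of ten, with a median of +7.7 kcal/mol; this step, one of those counted, lies inside that span. With a further step of this class in hand, add 7.7 kcal/mol to its reaction energy at B3LYP/def2-SVP to estimate the one at B3LYP-D3(BJ)/def2-SVP, allowing 1.7 kcal/mol, as far as that span reaches from the median; that margin is on the change of level alone. Worked on this step, 0.5 kcal/mol plus 7.7 kcal/mol makes 8.2 kcal/mol: the value at B3LYP-D3(BJ)/def2-SVP, to the tenth. The def2-SVP basis is too small for the bonds of oxidised sulfur. With the geometries unchanged, a better level, ωB97M-V/def2-TZVP, gives this step a reaction energy of +2.7 kcal/mol.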